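`[BH3-:4][NH3+:3].c1ccc(/[N:6]=[CH:1]/c2ccco2)cc1`

The imine carbon C1 carries one hydrogen and a furan ring, joined through the ring carbon next to the ring oxygen. The imine nitrogen N6 carries a phenyl ring and no hydrogen, and a double bond links C1 and N6. In the other molecule, boron B4 and nitrogen N3 are joined by a single bond; B4 bears three hydrogens and a formal negative charge, and N3 bears three hydrogens and a formal positive charge. The reaction as drawn is `[BH3-:4][NH3+:3].c1ccc(/[N:6]=[CH:1]/c2ccco2)cc1>>[BH2:4][NH2:3].c1ccc([NH:6][CH2:1]c2ccco2)cc1`. As drawn, from left to right, this step is a transfer of two hydrogens from an amine borane to an imine. Of the six hydrogens on the amine borane, two move: H4 on B4 and H3 on N3. The two further hydrogens on B4 and the two further hydrogens on N3 stay where they are. H4 ends on carbon: the B4-H4 bond breaks and the H4-C1 bond forms. H3 ends on nitrogen: the H3-N3 bond breaks and the H3-N6 bond forms. The boron end of the amine borane thus serves the carbon end of the imine, and its nitrogen end serves the imine nitrogen. In the same step, the C1-N6 bond drops to a single bond. The furan ring and the phenyl ring are drawn with the same atoms and the same bonds on both sides. New in the products is a secondary amine: N6 now bears the former H3, and C1 is a methylene carbon bearing the former H4 and its original hydrogen. B4 and N3 each bear two hydrogens, and the boron-nitrogen molecule is drawn neutral. Counted from the separated molecules: electronic energies, gas phase, geometries from B3LYP-D3(BJ)/def2-SVP throughout. +1.4 kcal/mol: by so much this step's barrier moves from M06-2X/def2-TZVP, 11.3 kcal/mol, to ωB97M-V/def2-TZVP, 12.7 kcal/mol. Eight of ten of the 44 steps of its class computed alike show a move between +0.8 kcal/mol and +2.1 kcal/mol, with a median of +1.5 kcal/mol: this step lies inside that span. For a next step of this class computed alike: add the class's median to the barrier at M06-2X/def2-TZVP and allow for 0.7 kcal/mol: so near the sum came to the barrier at ωB97M-V/def2-TZVP in eight of ten or more of these steps. On this step itself 11.3 kcal/mol with the median added gives 12.8 kcal/mol, 0.1 kcal/mol from the 12.7 kcal/mol at ωB97M-V/def2-TZVP: within that allowance.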